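We start at the board with `C=[CH:2][C:7]1(N)[O:4][CH:16]1[CH:1]=[C:5]=O>>C=[CH:2][C:5](=O)/[CH:1]=[CH:16]\[C:7](N)=[O:4]`, the first reaction. Let us go round its named atoms. C7 is a carbon of an epoxide, a ring of three atoms, and it also carries an amino group and a vinyl group. O4 is the epoxide oxygen. C16 closes that ring, bears one hydrogen, and carries the ketene chain. C1 is the ketene carbon with a hydrogen on it, joined to C16 by a single bond and to C5 by a double bond. C5 is the carbonyl carbon of the ketene, with double bonds to C1 and to an oxygen that has no label. C2 is the vinyl carbon attached to C7, and its methylene end has no label.

Beside it stands `C=[C:3](C)[CH:14]([OH:9])[C:13](C(C)C)=[O:12]>>C=[C:3](C)[C:13](C(C)C)([OH:12])[CH:14]=[O:9]`, the second reaction. C14 bears one hydrogen, the hydroxy oxygen O9 and an isopropenyl group, and it is bonded to C13. H9 is the hydrogen of that hydroxy group. C13 is a ketone carbon, O12 is its oxygen, and C13 also bears an isopropyl group. C3 is the isopropenyl carbon attached to C14, and it carries a methylene end and a methyl group.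

Which bonds change? We take the first reaction again, at the whiteboard, with a coloured pen. C7-C2 breaks and C5-C2 forms, and the vinyl group ends on the ketene's carbonyl carbon. C16-O4 breaks, and the epoxide ring opens. C7-O4 rises to a double bond, and C7 ends as the carbon of a primary amide, its amino group still in place. C16-C1 rises to a double bond, and C5-C1 drops to a single bond. The ketene is gone. At the end of the chain we read a ketone at C5, flanked by the vinyl group and by C1. The double bond between C1 and C16 links that ketone to the amide at C7, and the drawing has C5 and C7 cis across it.

Now the second reaction. C14-C3 breaks and C13-C3 forms, and the isopropenyl group ends on the neighbouring carbon, the former ketone carbon. O9-H9 breaks and O12-H9 forms, and the hydroxy hydrogen ends on the other oxygen. C14-O9 rises to a double bond, and C13-O12 drops to a single bond. C14 ends as an aldehyde carbon that keeps its own hydrogen. C13 ends bonded to the isopropenyl group, the isopropyl group, the hydroxy oxygen O12 and the aldehyde carbon.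

Where do the two drawings meet? In each, a carbon that bears an oxygen and an alkenyl group parts with that alkenyl group, the group ends on a carbonyl carbon, and the carbon it left ends as a carbonyl carbon itself. In the calculation, the reacting atoms of each form a ring of six atoms at the saddle point.

Where do they part? The first reaction opens a ring, and the second has no ring at either end. In the first reaction one bond forms and two break, while in the second two form and two break. In the first, the carbon that the vinyl group leaves and the carbon where it ends are linked through two further carbons, and in the second the two carbons are directly bonded. Nitrogen appears in the first reaction alone. Its hydrogens sit on the vinyl group, the amino group, C16 and C1, and each ends on the atom where it began. The hydrogens of the second reaction sit on the methylene end, the methyl group, the isopropyl group, C14 and O9, and H9 is the one that changes its oxygen.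

Across the two drawings, one or more of the bonds that form or break in the second reaction end at a hydrogen atom, in the first reaction none does; both start from one molecule and end as one; the two are paired because their electronic barriers lie within 5.0 kcal/mol, their heavy atoms within three, they share no molecule and are not of one class. Each barrier is counted from the minimum at the reactant end of the path; all stand at ωB97M-V/def2-TZVP on geometries from B3LYP-D3(BJ)/def2-SVP in the gas phase. Zero-point and thermal terms come from a frequency calculation at B3LYP-D3(BJ)/def2-SVP, at 298.15 K. The first reaction's barrier in kcal/mol: electronic energy 45.9; with zero-point energy 44.5; enthalpy 44.1; free energy (harmonic, 1 atm) 45.3; free energy (low modes after Grimme, 1 M) 45.0. From electronic energy to free energy, the second reaction's barrier in kcal/mol reads 46.5 (electronic energy), 44.0 (zero-point energy added), 43.7 (enthalpy), 44.9 (free energy, harmonic, 1 atm), 44.4 (free energy, low modes after Grimme, 1 M). Moving the standard state from 1 atm to 1 M leaves both free-energy barriers as they are: in each reaction one species goes in and one saddle point comes out. What is left of the last step once the standard state is set aside, about -0.3 in the first reaction and about -0.4 kcal/mol in the second, is the low modes' treatment after Grimme. In electronic energy and in free energy (low modes after Grimme, 1 M) alike the two barriers lie within 1.0 kcal/mol of each other. Zero-point energy gives +1.1, the step to enthalpy -0.1, the step to free energy 0.0 and the last step +0.2 kcal/mol to the first reaction's barrier less the second's: in sum +1.2 kcal/mol, from -0.6 kcal/mol in electronic energy to +0.6 kcal/mol in free energy (low modes after Grimme, 1 M); a plus raises the first reaction's barrier against the second's. The largest of the four parts is that of zero-point energy; among pairs of this kind (a hydrogen at the changing bonds in one reaction alone; both from one molecule to one) chosen as this one is, computed alike, in which one step leads at all, it is that step in 74 of every 100. Adding zero-point energy moves the second reaction's barrier by -2.5 and the first reaction's by -1.4 kcal/mol: the second reaction's step is the lower. In the second reaction the O9-H9 bond that breaks sits on the hydroxy group at C14, the carbon bonded to the ketone carbon C13. As drawn, the first reaction starts with seven bonds to hydrogen, the second with fourteen. Above 2,500 cm-1 the first reaction has seven modes in the reactant and seven at the saddle point, the second fourteen and thirteen; in both the first count equals the number of bonds to hydrogen atoms; in the second reaction one bond to hydrogen breaks, O9-H9, and one such mode is missing at the saddle point; in the first reaction none breaks and none is missing. The first reaction's zero-point step has 0.0 from the modes above 2,500 cm-1 and -1.4 kcal/mol from all other modes together, the second's -5.2 and +2.7 kcal/mol: the part of the modes above 2,500 cm-1 is the lower in the second reaction. The zero-point step is the lower where a hydrogen is among the atoms whose bonds form or break, as in 79 of 100 pairs of this kind; here every pair of the kind is counted, whichever step leads, and only the two zero-point steps are compared. Stretches of bonds to hydrogen make up the modes above 2,500 cm-1; the second reaction's saddle point has one such stretch fewer than the reactant, that of the bond to hydrogen that breaks, and that stretch's zero-point energy comes off the barrier; of the gap of 5.2 kcal/mol that the modes above 2,500 cm-1 put between the two zero-point steps, all other modes together close 4.1 kcal/mol again.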